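I start with the drawing: `CC/[CH:5]=[N+:3](/C)[O-:4].C/[CH:9]=[CH:1]/CO>>CC[C@@H:5]1[N:3](C)[O:4][C@H:9](C)[C@H:1]1CO`. C5 carries an ethyl group and one hydrogen. C5 is double-bonded to N3. N3 carries a methyl group and O4, with the formal positive charge on N3 and the formal negative charge on O4. On the other partner, C9 carries a methyl group and C1 carries a hydroxymethyl group. C1 and C9 share the double bond.

Now I pair the ends. The product links C5 to C1, so C5-C1 forms. It also links O4 to C9, so O4-C9 forms. Two bonds form. C5-N3 drops to a single bond, and C1-C9 drops to a single bond. The product ring holds C5, N3, O4, C9 and C1, which makes five atoms. I commit to that.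

As drawn, from left to right, this step is a 1,3-dipolar cycloaddition of a nitrone to an alkene.

What height should I pencil in from the structures? The forecaster reasoned that the alkene had no activating group to pull the barrier down. It thought an internal alkene would react more sluggishly than a terminal one. The forecaster reasoned that the nitrone would be a fairly stabilised dipole. And the energy of the whole step? The forecaster argued that trading pi bonding for two new sigma bonds should be strongly favourable. It thought the weak nitrogen-oxygen single bond in the ring would give some of that back.

Now I need an energy, so I fix my convention. The setting, unless another is named: electronic energy, ωB97M-V/def2-TZVP//B3LYP-D3(BJ)/def2-SVP, the gas phase, with a barrier measured from the separated molecules. I write down a barrier that comes to 14.2 kcal/mol in electronic energy above the separated molecules at ωB97M-V/def2-TZVP//B3LYP-D3(BJ)/def2-SVP in the gas phase. On the height of this saddle point, the blind forecast of 17.0 kcal/mol for the barrier in electronic energy above the separated molecules at ωB97M-V/def2-TZVP//B3LYP-D3(BJ)/def2-SVP in the gas phase lies 2.8 kcal/mol over the calculated value.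

Next I keep the geometries and change the method. One set of structures, the saddle point and the minima on both sides as optimised at B3LYP-D3(BJ)/def2-SVP, gives a barrier in electronic energy above the separated molecules in the gas phase of 8.9 kcal/mol at B3LYP-D3(BJ)/def2-SVP, 14.3 kcal/mol at B3LYP-D3(BJ)/def2-TZVP, 8.1 kcal/mol at PBE0-D3(BJ)/def2-SVP, 11.1 kcal/mol at ωB97X-D/def2-SVP and 14.2 kcal/mol at ωB97M-V/def2-TZVP. I take the shifts one at a time. I begin with the change that keeps the functional: from B3LYP-D3(BJ)/def2-SVP to B3LYP-D3(BJ)/def2-TZVP//B3LYP-D3(BJ)/def2-SVP the barrier, counted from the separated molecules, rises by 5.4 kcal/mol; both barriers are in electronic energy in the gas phase. Then comes a change of functional: from B3LYP-D3(BJ)/def2-SVP to PBE0-D3(BJ)/def2-SVP//B3LYP-D3(BJ)/def2-SVP the barrier, counted from the separated molecules, moves by 0.8 kcal/mol: the two values count as about the same; both barriers are in electronic energy in the gas phase. The other change of functional is this one: from B3LYP-D3(BJ)/def2-SVP to ωB97X-D/def2-SVP//B3LYP-D3(BJ)/def2-SVP the barrier, counted from the separated molecules, rises by 2.2 kcal/mol; both barriers are in electronic energy in the gas phase.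

Now I go on to where the step leads. The path ends with a reaction energy of -21.2 kcal/mol in electronic energy between the minima at the two ends of the path at B3LYP-D3(BJ)/def2-SVP in the gas phase. The same path carries a reaction energy of -27.7 kcal/mol in electronic energy between the minima at the two ends of the path at ωB97M-V/def2-TZVP//B3LYP-D3(BJ)/def2-SVP in the gas phase. I note a reaction energy of -33.9 kcal/mol in electronic energy between the separate, relaxed molecules of the two sides at ωB97M-V/def2-TZVP//B3LYP-D3(BJ)/def2-SVP in the gas phase. For the energy of the whole step, the blind forecast of -32.0 kcal/mol for the reaction energy in electronic energy between the separate, relaxed molecules of the two sides at ωB97M-V/def2-TZVP//B3LYP-D3(BJ)/def2-SVP in the gas phase lies 1.9 kcal/mol over the calculated value and counts as a hit.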